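Let us begin at the reactant end of the path, with every bond as drawn, and write the whole change on the board: `COC(=O)O[C:9]1=[CH:7][O:1][C:8]1(C)C>>COC(=O)O[C:9]([CH:7]=[O:1])=[C:8](C)C`. As drawn, from left to right, this step is a four-electron ring opening of a 2H-oxete.

We read the left-hand structure slowly. The ring has four atoms, one oxygen and three carbons. Going round it, we meet O1, then C7, which carries a single hydrogen, then C9, then C8, and from C8 we come back to O1. C7 and C9 share the double bond of the ring. C8 carries two methyl groups, and C9 carries the oxygen of the methyl carbonate group, which stands outside the ring. No atom on either side bears a formal charge.

Now the right-hand structure. The ring is gone. C7 is an aldehyde carbon with O1 as its carbonyl oxygen. C9 holds the carbonate oxygen and is doubly bonded to C8, which keeps its two methyl groups.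

Setting the two sides against each other, we see that one bond breaks: O1-C8. In the drawing, O1-C7 rises to a double bond, C9-C8 rises to a double bond, and C7-C9 drops to a single bond. The methyl carbonate group is drawn alike on both sides.

What we want from the calculation is the energy along this change and the state of O1-C8 on the way. One convention for the board: what follows is electronic energy at B3LYP-D3(BJ)/def2-SVP in the gas phase wherever nothing else is named, with each barrier counted from the minimum at the reactant end of the path. And by bond order is meant the Wiberg bond order in the IAO basis, by charge the IAO charge.

We follow the path from the reactant end and keep our eyes on O1 and C8, the two atoms that part company in this step. In the calculation, 5% of the way along the stretch of the path in which the bonds change the electronic energy at B3LYP-D3(BJ)/def2-SVP in the gas phase lies 11.0 kcal/mol above the minimum at the reactant end of the path; O1-C8 measures 1.65 Å (bond order 0.80).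

How high does the path go? The calculation gives a barrier of 23.9 kcal/mol above the minimum at the reactant end of the path, in electronic energy at B3LYP-D3(BJ)/def2-SVP in the gas phase. Beside it stands a barrier of 27.0 kcal/mol above the minimum at the reactant end of the path, in electronic energy at ωB97M-V/def2-TZVP//B3LYP-D3(BJ)/def2-SVP in the gas phase.

Where on the path does the transition state lie? The transition state is reached at 53% of the stretch of the path in which the bonds change.

And how far has the breaking bond come there, in bond order? At the transition state the breaking bond stands at 54% of its change in bond order; under 40% counts as early and over 60% as late, so it is central; the per cent of the stretch measures something else, the place on the way.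

We look again at O1 and C8: 51% of the way along the stretch of the path in which the bonds change the electronic energy at B3LYP-D3(BJ)/def2-SVP in the gas phase lies 23.9 kcal/mol above the minimum at the reactant end of the path; O1-C8 measures 2.06 Å (bond order 0.46).

At 51% of that stretch the path is not yet at its end: the energy there lies 51.8 kcal/mol above the minimum at the product end of the path. The calculation assigns the step a reaction energy between the minima at the two ends of the path, in electronic energy at B3LYP-D3(BJ)/def2-SVP in the gas phase that comes to -27.9 kcal/mol.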